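`N/[CH:9]=[CH:1]\C[C:6](=O)[C:4](=O)O`

Let us circle the ring of atoms in which the bonds change: C9, C1, C6 and C4, a ring of four reacting atoms at the saddle point. We draw the starting molecule, `N/[CH:9]=[CH:1]\C[C:6](=O)[C:4](=O)O`. An amino group stands on C9, and C9 is doubly bonded to C1. A methylene group links C1 to the ketone carbon C6, and C6 carries the acid carbon C4.

Now we read the product, `N[CH:9]([C:4](=O)O)[CH:1]1C[C:6]1=O`. C4-C6 breaks. C4-C9 forms, so the acid group now stands on the carbon that bears the amino group. C6-C1 forms, and with the methylene group between these two carbons a three-membered ring closes, with the ketone kept on C6. C9-C1 drops to a single bond. In short, the acid group leaves one carbon and lands on another, while the carbon it left takes hold of the other end of the old double bond.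

How high is the saddle point of such a four-atom exchange? And by how much does that height differ from one level of theory to the next, once the structures are fixed? We need a convention before any height goes on the board: energies are given in electronic energy at B3LYP-D3(BJ)/def2-SVP in the gas phase, unless something else is named, and a barrier is counted from the minimum at the reactant end of the path.

With that agreed, the optimised structures yield a 77.4 kcal/mol barrier in electronic energy above the minimum at the reactant end of the path at B3LYP-D3(BJ)/def2-SVP in the gas phase. The product side of the same path comes with a 25.0 kcal/mol reaction energy in electronic energy between the minima at the two ends of the path at B3LYP-D3(BJ)/def2-SVP in the gas phase.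

We keep these structures and take the next level by name. There we write down a 77.8 kcal/mol barrier in electronic energy above the minimum at the reactant end of the path at M06-2X/def2-TZVP//B3LYP-D3(BJ)/def2-SVP in the gas phase. As for the difference, going from B3LYP-D3(BJ)/def2-SVP to M06-2X/def2-TZVP//B3LYP-D3(BJ)/def2-SVP, in electronic energy in the gas phase, moves the barrier, counted from the minimum at the reactant end of the path, by 0.4 kcal/mol, which counts as about the same. For the two ends of the path this level has a 21.1 kcal/mol reaction energy in electronic energy between the minima at the two ends of the path at M06-2X/def2-TZVP//B3LYP-D3(BJ)/def2-SVP in the gas phase.

One level remains on our board. Its single points give a 79.3 kcal/mol barrier in electronic energy above the minimum at the reactant end of the path at ωB97M-V/def2-TZVP//B3LYP-D3(BJ)/def2-SVP in the gas phase, and for the ends of the path we note a 21.5 kcal/mol reaction energy in electronic energy between the minima at the two ends of the path at ωB97M-V/def2-TZVP//B3LYP-D3(BJ)/def2-SVP in the gas phase. Against the starting entry, going from B3LYP-D3(BJ)/def2-SVP to ωB97M-V/def2-TZVP//B3LYP-D3(BJ)/def2-SVP, in electronic energy in the gas phase, raises the barrier, counted from the minimum at the reactant end of the path, by 1.8 kcal/mol.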